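Start with what sits on the reacting atoms in the drawing: `Fc1ccc([C:8]#[N+:5][CH2-:7])cc1.C/[CH:6]=[CH:2]\CC#N>>C[C@@H:6]1[CH2:7][N:5]=[C:8](c2ccc(F)cc2)[C@@H:2]1CC#N`. On the left, C8 carries a para-fluorophenyl group and is bound to N5, which bears the formal positive charge. N5 is also bound to C7, a methylene end with the formal negative charge. In the alkene, C6 carries a methyl group and C2 a cyanomethyl group, and these two groups stand on the same side of the double bond as drawn.

Two bonds must form, C8-C2 and C7-C6, while C2-C6 drops to a single bond and N5-C8 drops from a triple to a double bond. On the right, C6, C7, N5, C8 and C2 make up a five-membered ring, with the para-fluorophenyl group on C8, the methyl group on C6 and the cyanomethyl group on C2.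

The step drawn here, read from left to right, is a 1,3-dipolar cycloaddition of a nitrile ylide to an alkene.

For anyone planning this reaction, the open questions are plain. How high is the barrier to joining these two molecules? How much energy separates the two sides? And how far do those numbers differ from level to level while the structures stay put?

The saddle point and the minima on both sides were optimised at B3LYP-D3(BJ)/def2-SVP, and every other level here is a single point on those geometries. Here the level is B3LYP-D3(BJ)/def2-SVP in the gas phase, energies are told in electronic energy and a barrier is measured from the separated molecules, save where something else is named. For the geometry's own level, the calculation gives a barrier of 2.0 kcal/mol above the separated molecules, in electronic energy at B3LYP-D3(BJ)/def2-SVP in the gas phase.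

Now the single points. The first of them puts the step at a barrier of 5.8 kcal/mol above the separated molecules, in electronic energy at M06-2X/def2-TZVP//B3LYP-D3(BJ)/def2-SVP in the gas phase. The second has a barrier of 5.0 kcal/mol above the separated molecules, in electronic energy at ωB97X-D/def2-SVP//B3LYP-D3(BJ)/def2-SVP in the gas phase. The third has a barrier of 7.2 kcal/mol above the separated molecules, in electronic energy at ωB97X-D/def2-TZVP//B3LYP-D3(BJ)/def2-SVP in the gas phase.

Next comes the energy between the two sides of the drawing. The geometry's own level yields a -71.8 kcal/mol reaction energy between the separate, relaxed molecules of the two sides, in electronic energy at B3LYP-D3(BJ)/def2-SVP in the gas phase. The first single point has a -73.7 kcal/mol reaction energy between the separate, relaxed molecules of the two sides, in electronic energy at M06-2X/def2-TZVP//B3LYP-D3(BJ)/def2-SVP in the gas phase. The second has a -81.0 kcal/mol reaction energy between the separate, relaxed molecules of the two sides, in electronic energy at ωB97X-D/def2-SVP//B3LYP-D3(BJ)/def2-SVP in the gas phase. The third has a -75.6 kcal/mol reaction energy between the separate, relaxed molecules of the two sides, in electronic energy at ωB97X-D/def2-TZVP//B3LYP-D3(BJ)/def2-SVP in the gas phase.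

Back to the barrier, with each single point set against the level of the geometry, in the same order. To begin with, from B3LYP-D3(BJ)/def2-SVP to M06-2X/def2-TZVP//B3LYP-D3(BJ)/def2-SVP the barrier, counted from the separated molecules, rises by 3.8 kcal/mol; both barriers are in electronic energy in the gas phase. Next, from B3LYP-D3(BJ)/def2-SVP to ωB97X-D/def2-SVP//B3LYP-D3(BJ)/def2-SVP the barrier, counted from the separated molecules, rises by 3.0 kcal/mol; both barriers are in electronic energy in the gas phase. Finally, from B3LYP-D3(BJ)/def2-SVP to ωB97X-D/def2-TZVP//B3LYP-D3(BJ)/def2-SVP the barrier, counted from the separated molecules, rises by 5.2 kcal/mol; both barriers are in electronic energy in the gas phase.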